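The bonds to make in `O=[C:7]=[CH:5]Cl.CC(C)(C)[CH:4]=[O:2]>>CC(C)(C)[C@H:4]1[C@H:5](Cl)[C:7](=O)[O:2]1` are C5-C4 and C7-O2, and C5-C7 and C4-O2 each have to drop to a single bond. As drawn, from left to right, this step is a [2+2] cycloaddition of a ketene with a carbonyl compound to a beta-lactone.

The left-hand molecule is chloroketene, `O=[C:7]=[CH:5]Cl`. Its C7 is double-bonded to the ketene oxygen and to C5, and it carries nothing else. C5 carries one hydrogen and one chlorine. The right-hand molecule is pivalaldehyde, `CC(C)(C)[CH:4]=[O:2]`. Its C4 is the aldehyde carbon, double-bonded to O2, and it carries one hydrogen and a tert-butyl group. Both reactants are open-chain, and neither has a stereocentre.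

C5-C4 joins the chlorine-bearing carbon of the ketene to the aldehyde carbon. C7-O2 joins the central carbon of the ketene to the aldehyde oxygen. Each molecule therefore supplies two neighbouring atoms: C5 and C7 from the ketene, C4 and O2 from the aldehyde. No bond breaks outright and no atom leaves, and the bonds inside the tert-butyl group stay as drawn.

What is new in `CC(C)(C)[C@@H:4]1[O:2][C:7](=O)[C@H:5]1Cl` is a four-membered ring of C4, C5, C7 and O2. In that ring O2 is bonded to C4 and C7, and C7 bears the carbonyl oxygen. C5 bears the chlorine and a hydrogen, and C4 bears the tert-butyl group and a hydrogen. C4 and C5 are now stereocentres, each drawn with one defined configuration.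

Both barriers count from the separated molecules, at B3LYP-D3(BJ)/def2-SVP, with geometries and harmonic frequencies of that level, as ideal gases at 298.15 K and 1 atm each; in this class two molecules meet at the saddle point. A Gibbs free energy of activation adds to the electronic barrier the changes in zero-point energy, thermal enthalpy and, times minus the temperature, entropy. In electronic energy 11.7 kcal/mol, in free energy 25.9 kcal/mol: this reaction's correction comes to +14.2 kcal/mol. The entropy term alone comes to +13.1 kcal/mol: at the saddle point two molecules move as one unit, and free motion has turned into vibration. In the 380 reactions counted for this class the median correction is +14.2 kcal/mol, four in five from +13.6 kcal/mol to +15.1 kcal/mol; here it lies inside that range. Adding 14.2 kcal/mol to the electronic barrier of each of these reactions gave the one in free energy to within 0.9 kcal/mol in at least four cases in five: the margin to keep. For this reaction the sum is 25.9 kcal/mol, the computed barrier 25.9 kcal/mol: a gap of 0.0 kcal/mol, inside the margin.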